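Start with what the drawing alone allows. In `C[C:6](C)=[S+:5][O-:3]`, carbon C6 carries two methyl groups and a double bond to S5, and S5 carries O3. In `C[C:4]#[C:2]c1ccc(Cl)cc1`, the triple bond joins C4, which bears a methyl group, to C2, which bears the chlorophenyl ring. What has to be known before anything else? The ends C6 and O3 must each find an alkyne carbon, and there are two ways to match them.

On path 1, written out as `C[C:6](C)=[S+:5][O-:3].C[C:4]#[C:2]c1ccc(Cl)cc1>>C[C:6]1(C)[S:5][O:3][C:2](c2ccc(Cl)cc2)=[C:4]1C`, C6-C4 forms and O3-C2 forms. On path 2, written out as `C[C:6](C)=[S+:5][O-:3].C[C:4]#[C:2]c1ccc(Cl)cc1>>C[C:6]1(C)[S:5][O:3][C:4](C)=[C:2]1c1ccc(Cl)cc1`, C6-C2 forms and O3-C4 forms. Both products are five-membered rings built from C6, S5, O3 and the two alkyne carbons: `C[C:4]1=[C:2](c2ccc(Cl)cc2)[O:3][S:5][C:6]1(C)C` on path 1 and `C[C:4]1=[C:2](c2ccc(Cl)cc2)[C:6](C)(C)[S:5][O:3]1` on path 2. On either path C6-S5 drops to a single bond, and the triple bond is drawn as a double bond in the ring. The atoms are the same on both sides of the fork, and the pairing is all that differs.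

What could tell the two pairings apart from the structures alone? The forecaster reasoned that O3 would be the electron-rich end and C6 the electrophilic end. The forecaster reasoned that the aryl ring would give C4 the larger share of the accepting orbital and would make C2 the better site for partial cationic character. The forecaster thought that joining O3 to C2 and C6 to C4 would therefore be the natural pairing. The forecaster also thought that bonding C6 to C2 would push its two methyl groups against the chlorophenyl ring, whereas C6 would meet only a methyl group on path 1. The forecaster expected that path 1 would have the lower barrier, and it guessed the size of the gap as well.

What follows is electronic energy at ωB97M-V/def2-TZVP on geometries from B3LYP-D3(BJ)/def2-SVP in the gas phase wherever nothing else is named, with each barrier counted from the separated molecules. As to the order of the two barriers, the blind forecast that path 1 would have the lower barrier does not hold: the barrier in electronic energy above the separated molecules at ωB97M-V/def2-TZVP//B3LYP-D3(BJ)/def2-SVP in the gas phase on path 1, 26.1 kcal/mol, is higher than that on path 2, 23.0 kcal/mol. The blind forecast of 2.5 kcal/mol for the gap by which path 1 would lie below the other, both barriers taken in electronic energy above the separated molecules at ωB97M-V/def2-TZVP//B3LYP-D3(BJ)/def2-SVP in the gas phase, came out 5.6 kcal/mol too large.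

A sceptic wants the separation stated once in its own right. The barrier in electronic energy above the separated molecules at ωB97M-V/def2-TZVP//B3LYP-D3(BJ)/def2-SVP in the gas phase of path 1 lies 3.1 kcal/mol above that of path 2. Path 2 is favoured over path 1, of the paths computed.

What do the two transition states look like? At each of them the reacting atoms form a ring of five atoms. How far has each new bond come? Bond orders are Wiberg bond orders in the IAO basis, at B3LYP-D3(BJ)/def2-SVP. Take path 1: C6-C4 has covered 36% of the way to its product bond order at the transition state of path 1, and O3-C2 has covered 25% of the way to its product bond order. Turning to path 2, C6-C2 has covered 28% of the way to its product bond order at the transition state of path 2, and O3-C4 has covered 35% of the way to its product bond order.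

Does the mean progress of the forming bonds set the paths apart? The mean share of their change in bond order that the two forming bonds have made at the transition state of path 2, 31%, and that at the transition state of path 1, 31%, are about the same. Where do the two saddle points stand between reactants and products? The transition state is early in both paths. How evenly do the two new bonds develop on each path? The synchronicity at the transition state of path 1, 0.83, is smaller than that at the transition state of path 2, 0.89.

What of the products themselves? The reaction energy in electronic energy between the separate, relaxed molecules of the two sides at ωB97M-V/def2-TZVP//B3LYP-D3(BJ)/def2-SVP in the gas phase on path 1, -45.0 kcal/mol, is higher than that on path 2, -46.8 kcal/mol. One question remains: what does the level used for the geometries give for the same two barriers? The barrier in electronic energy above the separated molecules at B3LYP-D3(BJ)/def2-SVP in the gas phase on path 1, 15.7 kcal/mol, is higher than that on path 2, 12.7 kcal/mol.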